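I look at the drawing: `CC[C:1](CC)([CH2:2]C(C)=O)[S@:3](C)=[O:5]>>CC[C:1](CC)=[CH:2]C(C)=O.C[S:3][OH:5]`. C1 carries two ethyl groups and the sulfur S3. S3 carries a methyl group and the oxygen O5. C2, next door, carries H2 and an acetyl group. That is the acetyl member, `CC[C:1](CC)([CH2:2]C(C)=O)[S@:3](C)=[O:5]`. Now I swap one thing. The acetyl group on C2 becomes a cyano group, and I have `CC[C:1](CC)([CH2:2]C#N)[S@@:3](C)=[O:5]`. The two ethyl groups on C1 stay.

Next, the bonds. H2-O5 forms. H2-C2 breaks. C1-S3 breaks. C2-C1 rises to a double bond, and S3-O5 drops to a single bond. S3, O5 and H2 end up together in `CSO`. I commit to one point: the varied group sits directly on C2, an atom that loses a bond.

The forecaster reasoned that the loss of H2 should leave negative character on C2. It argued that both groups would spread that charge. It thought the carbonyl oxygen would carry charge better than the nitrogen of the cyano group. The forecaster expected the acetyl group to assist the loss of H2 more strongly than the cyano group, at a small cost in its s-cis shape. The forecaster expected the acetyl member to have the lower barrier, and it guessed a margin for the gap.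

What follows is electronic energy at ωB97M-V/def2-TZVP on geometries from B3LYP-D3(BJ)/def2-SVP in the gas phase, with each barrier counted from the reactant at its lowest located minimum, wherever nothing else is named. The ranking of the two members: the blind forecast that the acetyl member would have the lower barrier holds: the barrier in electronic energy above the reactant at its lowest located minimum at ωB97M-V/def2-TZVP//B3LYP-D3(BJ)/def2-SVP in the gas phase for the cyano member, 25.9 kcal/mol, is higher than that for the acetyl member, 23.3 kcal/mol. The blind forecast of 1.5 kcal/mol for the gap by which the acetyl member would lie below the other, both barriers taken in electronic energy above the reactant at its lowest located minimum at ωB97M-V/def2-TZVP//B3LYP-D3(BJ)/def2-SVP in the gas phase, came out 1.1 kcal/mol too small, which counts as a hit. I fix that gap in one line: the barrier in electronic energy above the reactant at its lowest located minimum at ωB97M-V/def2-TZVP//B3LYP-D3(BJ)/def2-SVP in the gas phase of the acetyl member lies 2.6 kcal/mol below that of the cyano member.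

Now I look inside each transition state. By bond order is meant the Wiberg bond order in the IAO basis, by charge the IAO charge, at B3LYP-D3(BJ)/def2-SVP. The transition state is central in both members. The acetyl member's transition state has its carbonyl group turned s-cis to the forming C2-C1 double bond.

I start at C2, where the group sits. Two bonds meet at H2 there, H2-C2 and H2-O5. At the transition state of the acetyl member, H2-C2 and H2-O5 are about equally far along. I check the other member: at the transition state of the cyano member, H2-C2 and H2-O5 are about equally far along.

Now the bond to sulfur, C1-S3. At the transition state of the acetyl member, C1-S3 is less advanced than H2-C2. H2-O5 is further along than C1-S3 at the transition state of the acetyl member.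

How evenly do the three bonds change? The synchronicity at the transition state of the acetyl member, 0.84, is smaller than that at the transition state of the cyano member, 0.93. And the mean progress, with the charges on the other reacting atoms? The two members are about the same in the mean share of their change in bond order that the three forming and breaking bonds have made, the charge on H2, the charge on C2, the charge on C1 and the charge on O5, all at the transition state.

S3 is the atom I have left. The charge on S3 at the transition state of the cyano member, 0.67 e, is more negative than that at the transition state of the acetyl member, 0.71 e.

Where does the step end? The reaction energy in electronic energy between the separate, relaxed molecules of the two sides at ωB97M-V/def2-TZVP//B3LYP-D3(BJ)/def2-SVP in the gas phase for the cyano member, 12.5 kcal/mol, is lower than that for the acetyl member, 14.6 kcal/mol.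

I close on the same two members: the barrier in electronic energy above the reactant at its lowest located minimum at B3LYP-D3(BJ)/def2-SVP in the gas phase for the cyano member, 15.9 kcal/mol, is higher than that for the acetyl member, 14.1 kcal/mol.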